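`O=[N+]([O-])[c:9]1[cH:2]cc[c:4]([O:3][CH2:8][CH:5]=[CH2:7])[cH:6]1`

A: Take the ring of atoms in which the bonds change: O3, C4, C6, C7, C5, C8. At the saddle point these reacting atoms form a ring of six, and its shape is a boat.
B: Show me the starting material.
A: It is `O=[N+]([O-])[c:9]1[cH:2]cc[c:4]([O:3][CH2:8][CH:5]=[CH2:7])[cH:6]1`, an allyl aryl ether with a nitro group on C9. The allyl chain hangs on O3 through C8, and C7 is its free methylene end.
B: And C6 is the ring carbon between C4 and C9?
A: Yes. C6-C7 forms and O3-C8 breaks. Within the allyl part, C8-C5 rises to a double bond and C5-C7 drops to a single bond.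
B: What becomes of the arene?
A: C4-O3 rises to a double bond, so a ketone appears. C6 then carries a hydrogen and the allyl group. The product is the dienone `C=CC[C@@H]1C(=O)C=CC=C1[N+](=O)[O-]`.
B: Where were the geometries found?
A: The saddle point and the minima on both sides were optimised at B3LYP-D3(BJ)/def2-SVP, and the other levels are single points on them. As convention, barriers are counted from the reactant at its lowest located minimum; unless something else is named they are given in electronic energy, in the gas phase, at B3LYP-D3(BJ)/def2-SVP.
B: Then my questions. How much does the barrier move when the level changes, and in which direction? Begin with the change of basis set alone.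
A: For that change, going from B3LYP-D3(BJ)/def2-SVP to B3LYP-D3(BJ)/def2-TZVP//B3LYP-D3(BJ)/def2-SVP, in electronic energy in the gas phase, lowers the barrier, counted from the reactant at its lowest located minimum, by 1.8 kcal/mol.
B: Now keep the basis set of the geometry and change the other part of the name.
A: There, going from B3LYP-D3(BJ)/def2-SVP to M06-2X/def2-SVP//B3LYP-D3(BJ)/def2-SVP, in electronic energy in the gas phase, raises the barrier, counted from the reactant at its lowest located minimum, by 10.0 kcal/mol.
B: And the level where both parts change?
A: In that case, going from B3LYP-D3(BJ)/def2-SVP to ωB97M-V/def2-TZVP//B3LYP-D3(BJ)/def2-SVP, in electronic energy in the gas phase, raises the barrier, counted from the reactant at its lowest located minimum, by 7.2 kcal/mol.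
B: How high are the barriers themselves, in the same order of levels?
A: For this step, the barrier in electronic energy above the reactant at its lowest located minimum in the gas phase, always with the saddle point and the minima on both sides as optimised at B3LYP-D3(BJ)/def2-SVP, comes to 36.8 kcal/mol at B3LYP-D3(BJ)/def2-SVP, 35.0 kcal/mol at B3LYP-D3(BJ)/def2-TZVP, 46.8 kcal/mol at M06-2X/def2-SVP and 44.0 kcal/mol at ωB97M-V/def2-TZVP.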